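In `C1[C@H]2N[C@H:8]2[C@H:2]1[OH:7]>>C([C@H]1N[CH2:8]1)[CH:2]=[O:7]`, C8-H7 forms. O7-H7 breaks, C2-C8 breaks, and O7-C2 rises to a double bond. What is called its class here: steps of two public data sets, computed anew, whose bonds form, break and change in order between the same elements and in the same pattern as this one's. The reactant, `[OH:7][C@H:2]1C[C@H]2N[C@@H:8]12`, is a neutral bicyclic alcohol built from two rings that share one carbon-carbon bond. One is a four-membered ring of carbon atoms, the other a three-membered aziridine ring. The four-membered ring runs through C2, C8, a second fusion carbon and a methylene carbon. C8 is one of the two fusion carbons: it bears one hydrogen and is bonded to the ring nitrogen, to the other fusion carbon and to C2. The ring nitrogen carries one hydrogen and is bonded to both fusion carbons. C2 lies between C8 and the methylene carbon in the four-membered ring, and it bears one hydrogen and the hydroxyl oxygen O7. H7 is the hydroxyl hydrogen on O7. In the step, H7 leaves O7 and ends on C8. The break of C2-C8 opens the four-membered ring, and the aziridine ring stays in place as drawn. At the saddle point the reacting atoms O7, H7, C8 and C2 form a ring of four atoms. The product, `[O:7]=[CH:2]C[C@@H]1[CH2:8]N1`, is an aldehyde on an aziridine ring: new are the aldehyde group, in which C2 bears O7 by a double bond and keeps its hydrogen, and a ring methylene group at C8, which now bears the former H7. Both barriers are electronic energies in the gas phase, counted from the minimum at the reactant end of the path, on geometries from B3LYP-D3(BJ)/def2-SVP. From M06-2X/def2-TZVP to ωB97M-V/def2-TZVP this step's barrier goes from 77.4 kcal/mol to 77.6 kcal/mol: by +0.2 kcal/mol. For that change the class's median is -0.3 kcal/mol over 194 steps computed alike; eight of ten lie between -1.2 kcal/mol and 0.0 kcal/mol; this step lies over the upper end of that span. Between M06-2X/def2-TZVP and ωB97M-V/def2-TZVP the class's median move is small, -0.3 kcal/mol: on a next step of this class computed alike it is the allowance that counts: 0.9 kcal/mol around the barrier at M06-2X/def2-TZVP with the median added, as in eight of ten or more of these steps. This step's own sum, 77.1 kcal/mol, misses its barrier at ωB97M-V/def2-TZVP by 0.5 kcal/mol: within the allowance; that allowance is the span's longer side: a step can lie beyond the nearer end of the span and within the allowance; with nothing added the two barriers lie 0.2 kcal/mol apart; this step is itself among the 194 steps counted.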